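The bonds to be made and broken are named by the atom labels in the reaction `CC(C)[C:8](C)=[N+:5]=[CH-:3].[CH4:7]>>CC(C)[CH:8](C)/[N:5]=[CH:3]\[CH3:7]`. Sorted by what happens to the bonds, this step stands with steps that start from two molecules, from a public data set, recomputed at one level, in which likewise a carbon-carbon bond forms, a carbon-hydrogen bond forms, a carbon-hydrogen bond breaks and a carbon-nitrogen double bond becomes a single bond. In the steps of one class the same bonds change and the same ones share an atom; the members have at most 10 non-hydrogen atoms. One molecule is a cumulated chain of three atoms, C3, N5 and C8, with a double bond from N5 to each of its two carbon neighbours. N5 bears a formal positive charge, and C3, which holds one hydrogen, bears a formal negative charge. C8 carries a methyl group and an isopropyl group and has no hydrogen of its own. The other molecule is methane, with C7 as its carbon and H7 as one of its four hydrogens. The new bond C7-C3 joins the methane carbon to the hydrogen-bearing end of the chain. The C7-H7 bond breaks, and the new bond C8-H7 forms at the opposite end of the chain, where C8-N5 drops to a single bond. The product is one neutral molecule, an imine, free of formal charges. In it C3 bears the methyl group built on C7, C8 bears the former H7 beside its methyl and isopropyl groups, and C7 and C8 are drawn cis across the double bond at N5. The two barriers are taken from the separated molecules; one level serves throughout, B3LYP-D3(BJ)/def2-SVP, for geometries and harmonic frequencies too; free energies are for ideal gases at 1 atm each, 298.15 K; in this class two molecules meet at the saddle point. A free energy of activation holds more than the electronic barrier: the changes in zero-point energy and thermal enthalpy, and the entropy change times minus the temperature. This step's barrier: 42.4 kcal/mol in electronic energy, 51.3 kcal/mol in free energy; the correction is +8.9 kcal/mol. Taken alone the entropy term amounts to +10.5 kcal/mol; joining two freely moving molecules into one unit at the saddle point trades translation and rotation for vibration. 64 steps counted for the class: a median correction of +9.7 kcal/mol, four in five between +8.0 kcal/mol and +11.4 kcal/mol; this step's correction lies inside that range. For a further step of the class: its electronic barrier plus 9.7 kcal/mol, margin 1.7 kcal/mol: enough in at least four of five counted steps. Applied here the rule yields 52.1 kcal/mol, the calculation 51.3 kcal/mol; that leaves 0.8 kcal/mol, which is inside the margin.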